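`C[N:6]1[C:2](N)(O)[C:1]1(C)[OH:5]`

Two bonds have to break and one has to form: C2-N6 breaks, C1-O5 breaks, and C2-O5 forms. The reactant `C[N:6]1[C:2](N)(O)[C:1]1(C)[OH:5]` holds N6, C1 and C2 in a ring of three atoms as drawn. N6 bears a methyl group; C1 carries a methyl group and the hydroxyl oxygen O5; C2 carries an amino group and a hydroxyl group of its own. In the product `C/[N:6]=[C:1](/C)[C:2](N)(O)[OH:5]` that ring is gone. O5 with its hydrogen has passed from C1 to the neighbouring carbon C2, which now holds two hydroxyl groups beside the amino group, and the bond C1-N6 rises to a double bond. The whole change is written as `C[N:6]1[C:2](N)(O)[C:1]1(C)[OH:5]>>C/[N:6]=[C:1](/C)[C:2](N)(O)[OH:5]`.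

At the saddle point the reacting atoms C1, C2, O5 and N6 form a ring of four atoms. The saddle point and the minima on both sides of it were optimised at B3LYP-D3(BJ)/def2-SVP in the gas phase; each of the other levels discussed below is a single point on those geometries.

What remains open is a matter of numbers. How high is the barrier of this hydroxyl shift with ring opening at the level of the geometries? What do the other two levels give for the same saddle point? And by how much does each differ from the level of the geometries?

A word on convention comes before the energies: energies are given in electronic energy at B3LYP-D3(BJ)/def2-SVP in the gas phase, unless something else is named, and a barrier is counted from the minimum at the reactant end of the path.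

For the barrier, the barrier in electronic energy above the minimum at the reactant end of the path in the gas phase, always with the saddle point and the minima on both sides as optimised at B3LYP-D3(BJ)/def2-SVP, comes to 47.5 kcal/mol at B3LYP-D3(BJ)/def2-SVP, 47.9 kcal/mol at B3LYP/def2-SVP and 52.1 kcal/mol at M06-2X/def2-TZVP.

The reaction energies deserve a separate look. At the level of the geometries, the change from three-membered ring to open imine comes with a reaction energy of -11.0 kcal/mol in electronic energy between the minima at the two ends of the path at B3LYP-D3(BJ)/def2-SVP in the gas phase. The single point that leaves out the correction term yields a reaction energy of -10.5 kcal/mol in electronic energy between the minima at the two ends of the path at B3LYP/def2-SVP//B3LYP-D3(BJ)/def2-SVP in the gas phase. The third level returns a reaction energy of -9.9 kcal/mol in electronic energy between the minima at the two ends of the path at M06-2X/def2-TZVP//B3LYP-D3(BJ)/def2-SVP in the gas phase.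

The shifts in the barrier are taken in the same order of levels. For the second level, set against B3LYP-D3(BJ)/def2-SVP, B3LYP/def2-SVP//B3LYP-D3(BJ)/def2-SVP moves the barrier, counted from the minimum at the reactant end of the path, by 0.5 kcal/mol, which counts as about the same, both in electronic energy in the gas phase. For the third, set against B3LYP-D3(BJ)/def2-SVP, M06-2X/def2-TZVP//B3LYP-D3(BJ)/def2-SVP raises the barrier, counted from the minimum at the reactant end of the path, by 4.6 kcal/mol, both in electronic energy in the gas phase.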